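Here is the step as drawn: `c1c(cccc1)-c1nc(on1)C[N:5]1[CH2:6]CNCC1.c12ccccc1C(=O)[N:2]([O:9])C2=O>>c1(nc(no1)-c1ccccc1)C[N:5]1[CH:6]CNCC1.c1cc2C(=O)[N:2]([OH:9])C(c2cc1)=O`. The substrate is a piperazine ring whose N5 carries a methylene group. That methylene is joined to a five-membered ring with two nitrogens and one oxygen, and this ring bears a phenyl group. C6 is a ring carbon bonded to N5. The phthalimide oxyl has O9 on N2, and N2 stands between two carbonyl groups. The C6-H6 bond breaks and the H6-O9 bond forms. This is a hydrogen atom transfer to the phthalimide N-oxyl radical.

The forecaster was shown the structures, the bonds that change, the method and what was asked, and no number. The forecaster reasoned that the electrophilic oxygen O9 would pull H6 off C6. It reasoned that the lone pair on N5 should stabilise the new carbon radical and weaken the carbon-hydrogen bond. The forecaster thought that the oxygen-hydrogen bond of the hydroxy imide would be fairly weak too. It concluded that the step should be close to thermoneutral and slightly uphill. Charge flowing from the amine-bearing carbon towards the oxyl should help at the saddle point, and that polar matching should hold the barrier down. The forecaster expected loss of zero-point energy in the stretching mode to lower the barrier further. It reasoned that the associated pair would have paid the entropy penalty in large part. For the geometry, the forecaster pictured a nearly symmetric, marginally late transition state. It reasoned that the smaller radius of oxygen should make the forming oxygen-hydrogen bond the shorter of the two.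

Now the energies. The zero is the two partners' complex, with gas-phase free energy (low modes treated after Grimme, 1 atm and 298 K). The coordinates and energies were taken from a neural network potential named OrbMol v2. The potential was built to copy ωB97M-V/def2-TZVPD. The electronic energies were corrected by a small network trained on related steps at the potential's target DFT level.

The step as a whole carries a reaction energy of 4.1 kcal/mol between the two end minima, the products staying together as one complex. For the transfer of H6 the calculation finds a barrier that comes to 14.4 kcal/mol. The blind guess of 10.0 kcal/mol for the barrier ended up 4.4 kcal/mol too low. One conformer and arrangement of the partners was followed, and a lower one is not ruled out.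

Next, the geometry, beginning with the bonds around the reacting atoms. The ring bond at C6 shows N5-C6 at 1.46 Å at the reactant end of the path, an N5-C6 distance of 1.40 Å at the transition state and an N5-C6 distance of 1.38 Å in the path's last minimum. On the oxyl side, the optimised structures have N2-O9 at 1.25 Å in the path's first minimum, an N2-O9 distance of 1.32 Å in the transition structure and an N2-O9 distance of 1.36 Å at the end of the path.

Then the bond that breaks. The substrate has C6-H6 of length 1.10 Å at the reactant end of the path, and the saddle point shows C6-H6 at 1.24 Å at the transition state. The guess of 1.29 Å for C6-H6 proved 0.05 Å too long.

That leaves the bond that forms. The hydroxy imide product has an H6-O9 distance of 0.99 Å at the product end of the path, and the saddle point has H6-O9 at 1.38 Å at the saddle point. The guess of 1.22 Å for H6-O9 came out 0.16 Å too short. Thermal terms come from the potential without the correction.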